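`[N-:4]=[N+:3]=[O:6].O=C(Oc1ccccc1)[CH:1]=[CH2:7]`

What happens to the atoms when nitrous oxide meets phenyl acrylate, and how high is the barrier of that step?

Begin with what the drawing holds: C1 carries the ester group and one hydrogen, and C7, at the other end of the double bond, carries two hydrogens: `[N-:4]=[N+:3]=[O:6].O=C(Oc1ccccc1)[CH:1]=[CH2:7]>>O=C(Oc1ccccc1)[C@H:1]1[N:4]=[N:3][O:6][CH2:7]1`.

As drawn, from left to right, this step is a 1,3-dipolar cycloaddition of nitrous oxide to an alkene.

Take the two molecules in turn. Nitrous oxide is a chain of three atoms, with N3 in the middle, N4 at one end and O6 at the other. N3 carries a formal plus charge and N4 a formal minus charge. In phenyl acrylate, C1 and C7 are the two carbons of the double bond. The ester group is joined to C1 through its carbonyl carbon. That carbon holds one double-bonded oxygen and one single-bonded oxygen, and the single-bonded oxygen leads on to the phenyl ring, a ring of six carbons. The atoms of the ester group and the phenyl ring stand outside the list of bonds that change.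

Now the bonds. Two bonds form. O6-C7 joins the oxygen end of nitrous oxide to the methylene end of the double bond. N4-C1 joins the nitrogen end to the carbon that carries the ester group. C7-C1 drops to a single bond, and O6-N3 drops to a single bond. The formal charges on N3 and N4 are gone in the product, `O=C(Oc1ccccc1)[C@@H:1]1[CH2:7][O:6][N:3]=[N:4]1`. What is new in it is a ring running through C1, N4, N3, O6 and C7. C1 now bears the ester group, one hydrogen, N4 and C7, and it is a stereocentre as drawn. C7 is now a methylene group bonded to O6 and C1.

In this class two molecules meet at the saddle point; level, geometries and harmonic frequencies: B3LYP-D3(BJ)/def2-SVP, gas phase; both barriers count from the separated molecules. Zero-point energy is what a molecule's vibrations keep at absolute zero; a barrier takes in its change from starting point to saddle point. A correction of +1.0 kcal/mol leads from 23.3 kcal/mol in electronic energy to 24.3 kcal/mol with zero-point energy. Four in five of 76 counted reactions of the class show a correction from +0.5 kcal/mol to +1.1 kcal/mol, median +0.8 kcal/mol. Adding 0.8 kcal/mol to the electronic barrier of each of these reactions gave the one with zero-point energy to within 0.3 kcal/mol in at least four cases in five: the margin to keep. For this reaction the sum is 24.1 kcal/mol, the computed barrier 24.3 kcal/mol: a gap of 0.2 kcal/mol, inside the margin.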